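The forecaster could see the drawn structures, the list of bonds that change, and the question put to it. It could see no energy, no length and no bond order.

What do the structures show? The reactant `C=[C:6]1[NH:5][O:3][NH:8][CH:2]1C` is a ring of five atoms. O3 sits between N5 and N8, N8 is bonded to C2, N5 is bonded to C6, and C2 and C6 are bonded to each other. C2 carries a methyl group and C6 an exocyclic methylene group. In the step C2-N8 breaks and N5-C6 breaks. Nothing new is bonded in their place. The carbon part leaves as `C=[C:6]=[CH:2]C`, in which C2-C6 rises to a double bond. The three heteroatoms leave as `[H]/N=[O+]/[NH-]`, drawn with a positive oxygen and a negative nitrogen, and one N-O bond rises to a double bond.

What did the forecaster make of the fragments? The forecaster reasoned that both would be costly to make. It thought that the carbon fragment would demand rehybridisation at both carbons and a linear C6. The forecaster judged that the separated charges of the heteroatom fragment would find no group able to spread them.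

Where on the path should the saddle point then lie? The forecaster concluded that the step would be strongly uphill, so it expected a late transition state with both breaking bonds long. It expected N5-C6 to be the longer of the two, since the exocyclic double bond on C6 should profit from the separation. It thought that C2-N8 would lag slightly.

How high should the barrier be? The forecaster argued that no new bond would compensate for the two that go, so it expected a barrier above that of ordinary pericyclic steps.

Now the geometry of the calculation. At the saddle point the reacting atoms form a ring of five atoms. C2-N8 starts from a C2-N8 distance of 1.48 Å at the reactant end of the path, and the optimised saddle point has a C2-N8 distance of 2.46 Å at the transition state. For this bond, the forecast of 2.20 Å for C2-N8 is 0.26 Å shorter than the calculated value.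

The other breaking bond begins with an N5-C6 distance of 1.41 Å at the reactant end of the path and is found with an N5-C6 distance of 2.29 Å at the transition state. The forecast of 2.30 Å for N5-C6 is 0.01 Å longer than the calculated value and counts as a hit. But the guess that N5-C6 would be the longer breaking bond does not hold.

How far have the bonds come at that point? A word on definitions is needed here: the bond orders are of Wiberg's kind, in the IAO basis and the charges are IAO charges, at B3LYP-D3(BJ)/def2-SVP. By that count C2-N8 has made 79% of its change in bond order at the transition state, and N5-C6 has made 79% of its change in bond order. The bond between the two carbons shows a bond order of 1.66 for C2-C6. As to the position of the saddle point, the blind forecast that the transition state would be late holds: this is a late transition state.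

How high is the climb? The convention comes beforehand: barriers are counted from the minimum at the reactant end of the path; unless something else is named they are given in electronic energy, in the gas phase, at ωB97M-V/def2-TZVP//B3LYP-D3(BJ)/def2-SVP. The products lie at a 75.8 kcal/mol reaction energy in electronic energy between the minima at the two ends of the path at ωB97M-V/def2-TZVP//B3LYP-D3(BJ)/def2-SVP in the gas phase. The saddle point stands at a barrier of 82.1 kcal/mol in electronic energy above the minimum at the reactant end of the path at ωB97M-V/def2-TZVP//B3LYP-D3(BJ)/def2-SVP in the gas phase. On the height, the blind forecast of 49.0 kcal/mol for the barrier in electronic energy above the minimum at the reactant end of the path at ωB97M-V/def2-TZVP//B3LYP-D3(BJ)/def2-SVP in the gas phase lies 33.1 kcal/mol under the calculated value.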